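`[c:7]1([N+:9](=[O:10])[O-])[c:5](C)nc([n:2][c:11]1-[n:3]1[cH:1]cn[c:4]1[CH3:6])N(C)Cc1ccccc1`

Start with the neighbours of the bond N3-C11 in `[c:7]1([N+:9](=[O:10])[O-])[c:5](C)nc([n:2][c:11]1-[n:3]1[cH:1]cn[c:4]1[CH3:6])N(C)Cc1ccccc1`. Next to the axis, C7 bears a nitro group, N2 is bare, C4 bears a methyl group and C1 bears a hydrogen. The imidazole ring, joined through N3, turns against the pyrimidine ring at C11. What happens here is a biaryl-type turn through the plane. The pyrimidine ring also carries a methyl group on C5 and, across the ring, a nitrogen bearing methyl and benzyl groups. Which way does the turn go? In the flat form C4 lines up with N2, and C1 with C7. The origin of the energies and geometries is OrbMol v2 (a neural network potential).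

The forecaster read the start first, and took the methyl group on C4 and the nitro group on C7 to push the imidazole well out of the pyrimidine plane, with only a little conjugation pulling it back. The nitro group, squeezed between the imidazole and the methyl group on C5, was pictured as already strongly rotated. The flat form named here seemed the kinder of the pair on offer, with the methyl group on C4 resting against the lone pair of N2 and the small H1 facing C7. The main cost was placed in H1 pressing on the nitro group. That group was thought able to turn almost upright to the ring, leaving H1 facing N9, while the angles at C11 opened and the methyl group rocked away from N2. With regained conjugation repaying a little of this, the forecaster settled on a moderate barrier.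

How far does the imidazole ring travel? The angle between the two ring planes moves from about 40° through 2° at the top of the barrier to about 35°. For the twist at the start the forecast came to 60°, about 20° too wide. The dihedral angle C4-N3-C11-C7 measures 176° at the top of the barrier. Which atoms meet on the way? Where C4 passes N2, the nearest approach is H6···N2 at 2.58 Å. At the top of the barrier, where C1 meets C7, H1···N9 is down to 2.24 Å. What gives way? The group joined through C7-N9 turns as well. The angle N3-C11-C7 moves from 122° in the starting form to 125° at the top of the barrier and to 122° in the final form. N3-C11 stays at 1.40 Å throughout. A second flat form, C4 beside C7, was left out. What does the passage cost? Numbers mean gas-phase electronic energy, measured from the first minimum. The calculation gives a barrier of 4.4 kcal/mol. One initial conformer underlies the barrier. On the barrier the forecaster named 7.0 kcal/mol, which is 2.6 kcal/mol too high. The end lies 1.6 kcal/mol above the start. You then find a return barrier of 2.8 kcal/mol. The potential approximates ωB97M-V with def2-TZVPD.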